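`C1COC(/[N:8]=[CH:4]/[CH:3]=[CH:1]\[O:6][SiH3:5])O1`

In the reactant the silyl group sits on O6, and O6 is attached to C1. C1 is doubly bonded to C3, C3 is joined to C4, and C4 is doubly bonded to N8. N8 also carries a ring carbon flanked by two oxygen atoms. That ring is five-membered, with three carbon atoms and two oxygen atoms. The reaction as drawn is `C1COC(/[N:8]=[CH:4]/[CH:3]=[CH:1]\[O:6][SiH3:5])O1>>C1COC([N:8]([SiH3:5])/[CH:4]=[CH:3]\[CH:1]=[O:6])O1`. The step drawn here, read from left to right, is a 1,5-shift of a silyl group from oxygen to nitrogen. N8-Si5 forms and O6-Si5 breaks. In the drawn structures C4-C3 and C1-O6 each rise to a double bond, while N8-C4 and C3-C1 each drop to a single bond.

From these structures one would expect silicon to reach toward N8 with its bond to O6 still in place. The forecaster reasoned that silicon would expand its coordination. It expected the new bond to N8 to run ahead of the breaking of the bond to O6. Both changes should belong to one concerted event, with one transition state and no intermediate. The forecaster expected a step roughly thermoneutral to mildly uphill, so the transition state should sit near the middle of the path. It reasoned that silicon could accommodate two partial bonds. The chain would still have to bring O6 and N8 close, and the strong silicon-oxygen bond would have to loosen, so the barrier should reflect both demands.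

Two conventions apply from here on. The level is B3LYP-D3(BJ)/def2-SVP in the gas phase and the energies are given in electronic energy, unless something else is named; a barrier is counted from the minimum at the reactant end of the path. Charges are IAO charges and bond orders are Wiberg bond orders in the IAO basis. The atoms to watch at the opening of the stretch are Si5, N8 and O6: 1% into the stretch of the path in which the bonds change, the electronic energy at B3LYP-D3(BJ)/def2-SVP in the gas phase stands at 1.2 kcal/mol above the minimum at the reactant end of the path; N8-Si5 is 2.38 Å long (bond order 0.23), O6-Si5 is 1.74 Å long (0.67).

Where does the transition state lie? The transition state lies at 49% of the stretch of the path in which the bonds change. The blind forecast that the transition state would be central holds: the two forming and breaking bonds have made 48% of their change in bond order at the transition state, on average: by that measure (under 40% early, over 60% late) it is central; where it lies on the way, in per cent of the stretch, is another measure.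

How do N8-Si5 and O6-Si5 run against each other? N8-Si5 is half changed at 44% of the stretch of the path in which the bonds change, and O6-Si5 is half changed at 56% of that stretch. At the transition state, N8-Si5 is further along than O6-Si5. The blind forecast that N8-Si5 would change before O6-Si5 along the path has the numbers leaning its way: they put N8-Si5 ahead, though not by enough on every measure for a firm call. The forecast that the path would run in one stage holds: the path has a single stage.

How high is the climb to this saddle point? The calculation places it at a barrier of 18.8 kcal/mol in electronic energy above the minimum at the reactant end of the path at ωB97M-V/def2-TZVP//B3LYP-D3(BJ)/def2-SVP in the gas phase. The path itself has a barrier of 18.7 kcal/mol in electronic energy above the minimum at the reactant end of the path at B3LYP-D3(BJ)/def2-SVP in the gas phase. The blind forecast of 27.0 kcal/mol for the barrier in electronic energy above the minimum at the reactant end of the path at B3LYP-D3(BJ)/def2-SVP in the gas phase came out 8.3 kcal/mol too high.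

The bonds at Si5 can be read once again at the close of the stretch: 100% into the stretch of the path in which the bonds change, the electronic energy at B3LYP-D3(BJ)/def2-SVP in the gas phase stands at 2.6 kcal/mol above the minimum at the reactant end of the path; N8-Si5 is 1.84 Å long (bond order 0.76), O6-Si5 is 2.36 Å long (0.16). The point at 100% of that stretch is not the path's end: its energy stands 3.4 kcal/mol above the minimum at the product end of the path. The step has a reaction energy in electronic energy between the minima at the two ends of the path at B3LYP-D3(BJ)/def2-SVP in the gas phase that comes to -0.8 kcal/mol.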